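A: Next to the metal sit an indole ring, a phosphine and a boronate, as the step shows: `[Pd+:5]([c:1]1c2c([nH]c1)cc(cc2)S(N[C@@H]1C(=O)N(CC1)c1ccc2CCNCc2c1)(=O)=O)(<-[P:4](c1ccccc1)(C)C)<-[OH:6][B-:2](O)(O)[c:3]1ccc(cc1)F>>[Pd:5](<-[P:4](C)(c1ccccc1)C)(<-[OH:6][B:2](O)O)([c:1]1c2ccc(S(=O)(=O)N[C@H]3CCN(c4ccc5CCNCc5c4)C3=O)cc2[nH]c1)[c:3]1ccc(F)cc1`

B: Pd5 holds the indole through its ring carbon C1 and the boronate through the hydroxyl oxygen O6. The phosphine is dimethylphenylphosphine, bound through P4.

A: The origin of both energies and geometries is OrbMol v2, a neural network potential. What else hangs on the indole, and what does B2 carry?

B: The benzene half of the indole bears a sulfonamide, whose nitrogen leads to a lactam ring, and the lactam nitrogen carries a tetrahydroisoquinoline. That whole tail stays away from Pd5. On B2 we find hydroxyl groups and a fluorophenyl ring attached through C3, and this ring is the group that moves. What happens here is an aryl transfer from boron to palladium (a transmetalation).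

A: Which bonds change, and where does the ring begin?

B: Pd5-C3 forms and C3-B2 breaks. At the start C3 is bound to B2 and already reaches the fourth site on Pd5.

A: The drawing leaves the geometry open. How are the groups arranged around Pd5 on the way over?

B: Around Pd5, C3 faces P4 and O6 faces C1 at the top of the barrier. The angle C1-Pd5-O6 reads 173° at the top of the barrier, against 177° in the starting form and 174° in the final form. At the top of the barrier the angle C3-Pd5-O6 comes to 80°; it is 70° in the starting form and 91° in the final form.

A: How far has the ring travelled at the top of the barrier?

B: Pd5-C3 moves from 2.31 Å through 2.15 Å at the top of the barrier to 2.03 Å. C3-B2 moves from 1.65 Å in the starting form to 2.00 Å at the top of the barrier.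

A: What happens to the oxygens around boron as the ring leaves?

B: The total of the angles between the oxygens at B2 moves from 329° through 342° at the top of the barrier to 360°.

A: And the bonds from Pd5 to the groups that stay?

B: Pd5-C1 moves from 1.97 Å in the starting form to 1.98 Å at the top of the barrier and to 1.97 Å in the final form. At the top of the barrier Pd5-P4 is 2.28 Å; it is 2.22 Å in the starting form and 2.35 Å in the final form. In the final form the indole and the fluorophenyl ring both sit on Pd5, and the boron group hangs on through O6.

A: The potential stands in for ωB97M-V with def2-TZVPD. What do the energies say about this path?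

B: Gas-phase electronic energy is meant, measured from the first minimum. The step carries a barrier of 13.3 kcal/mol. A single initial conformer stands behind the barrier.

A: And where does the path end?

B: The end lies 4.4 kcal/mol below the start. The final form faces a return barrier of 17.7 kcal/mol.

A: This is one step of the cycle, from a complex treated as already formed.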